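`C[C:5]#[C:3][C@H:9](c1ccc(Cl)cc1)[O:7][CH:2]=[CH2:1]`

Study notes on one rearrangement. Reading the drawing: C9 carries a hydrogen, a para-chlorophenyl ring, O7 and the alkyne carbon C3. C3 is triple-bonded to C5, and C5 carries a methyl group. O7 also bonds to the vinyl group, with C2 on the oxygen and C1 as the methylene end.

The reaction as drawn: `C[C:5]#[C:3][C@H:9](c1ccc(Cl)cc1)[O:7][CH:2]=[CH2:1]>>C[C:5]([CH2:1][CH:2]=[O:7])=[C:3]=[CH:9]c1ccc(Cl)cc1`. C1-C5 is the new bond and O7-C9 breaks. C2-O7 rises to a double bond, C1-C2 drops to a single bond, C3-C5 drops to a double bond, and C9-C3 rises to a double bond.

As drawn, from left to right, this step is a propargyl Claisen-type [3,3]-sigmatropic rearrangement to an allene. In the computed transition state, the group on the carbon losing its bond to oxygen is pseudo-equatorial: seen along the breaking bond, it lies farther than that carbon's hydrogen from the carbon beyond the oxygen; the pseudo-axial arrangement was not computed, so this barrier is that of the pseudo-equatorial arrangement alone and is not shown to be the reaction's lowest.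

From these structures the forecaster reasoned that no intermediate was plausible. It concluded that the path would run in one stage. The forecaster argued that the aryl ring on C9 would delocalize positive character as O7-C9 lengthened. The forecaster judged that the para chlorine would be too weak to cancel this. The forecaster thought that the methyl group on C5 would make C5 a little less electrophilic toward C1. It concluded that O7-C9 would change before C1-C5. The forecaster inferred that the transition state would be central, neither reactant-like nor product-like. On the barrier, the forecaster reasoned that the linear alkyne would add cost by bending toward an allene. It expected the benzylic stabilization at C9 and the new carbon-oxygen double bond to lower the barrier.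

Now the path. What follows is electronic energy at B3LYP-D3(BJ)/def2-SVP in the gas phase wherever nothing else is named, with each barrier counted from the minimum at the reactant end of the path. Bond orders are Wiberg bond orders in the IAO basis.

For C1-C5 and O7-C9 on the climb, 25% into the stretch of the path in which the bonds change, the electronic energy at B3LYP-D3(BJ)/def2-SVP in the gas phase stands at 20.1 kcal/mol above the minimum at the reactant end of the path; C1-C5 is 2.61 Å long (bond order 0.10), O7-C9 is 1.78 Å long (0.59).

Where does the transition state lie? The transition state lies at 38% of the stretch of the path in which the bonds change. The blind forecast that the transition state would be central does not hold: the two forming and breaking bonds have made 39% of their change in bond order at the transition state, on average: by that measure (under 40% early, over 60% late) it is early; where it lies on the way, in per cent of the stretch, is another measure.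

How high is the transition state? The calculation gives a 29.2 kcal/mol barrier in electronic energy above the minimum at the reactant end of the path at ωB97M-V/def2-TZVP//B3LYP-D3(BJ)/def2-SVP in the gas phase. The path itself has a 22.1 kcal/mol barrier in electronic energy above the minimum at the reactant end of the path at B3LYP-D3(BJ)/def2-SVP in the gas phase. The blind forecast of 29.0 kcal/mol for the barrier in electronic energy above the minimum at the reactant end of the path at B3LYP-D3(BJ)/def2-SVP in the gas phase came out 6.9 kcal/mol too high.

Do the two bonds change together or one after the other? The blind forecast that O7-C9 would change before C1-C5 along the path holds: along the path C1-C5 lags behind O7-C9. O7-C9 reaches half of its change at 34% of the stretch of the path in which the bonds change; C1-C5 reaches half of its change at 60% of that stretch.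

On the shape of the path, the blind forecast that the path would run in one stage holds: the path runs in one stage.

Back on C1-C5 and O7-C9, 73% into the stretch of the path in which the bonds change, the electronic energy at B3LYP-D3(BJ)/def2-SVP in the gas phase stands at 8.4 kcal/mol above the minimum at the reactant end of the path; C1-C5 is 1.97 Å long (bond order 0.67), O7-C9 is 2.25 Å long (0.10).

At 73% of that stretch the path is not yet at its end: the energy there lies 34.0 kcal/mol above the minimum at the product end of the path. The step has a reaction energy of -25.6 kcal/mol in electronic energy between the minima at the two ends of the path at B3LYP-D3(BJ)/def2-SVP in the gas phase.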